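Picture what the forecaster had in hand: the two drawn structures, the list of bonds that change, and the questions. No energy and no geometry of the saddle point was in view. You can read the same drawings yourself. The reactant is `C/C=[C:7](\C)[NH:2][C:5](N)=[O:9]` and the product is `[H]/[N:2]=[C:5](\N)[O:9]/[C:7](C)=C\C`. In the reactant, C7 is an alkene carbon that carries a methyl group and is bonded to N2; N2 carries a hydrogen and is bonded to C5; C5 bears an amino group and is doubly bonded to O9. In the product C7 sits on O9. So C7-N2 breaks and C7-O9 forms. C5-N2 rises to a double bond and C5-O9 drops to a single bond. How many atoms take part? Four: C7, N2, C5 and O9, and at the transition state they make a ring of four atoms.

What did the forecaster make of that ring? The forecaster reasoned that the migrating carbon would have to be partly bonded to both heteroatoms at once. It reasoned that a trigonal carbon could not easily bridge both ends with a single orbital, so it expected a barrier above that of cyclic shifts through roomier rings. The forecaster thought that the methyl group and the alkene on the migrating carbon would support some positive charge there, and that this should take something off the barrier; it was mistaken about the alkene, since C7 is vinylic and its own double bond gives that charge no resonance stabilisation. The forecaster also judged the product to be the weaker arrangement of the two. It expected a central transition state, with both partial bonds stretched and the new bond to oxygen the shorter of the pair.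

Now turn to the calculation, geometry first. The saddle point shows 2.04 Å for C7-O9 and 2.12 Å for C7-N2 at the transition state. How much bonding is there at those distances? A word on terms: by bond order is meant the Wiberg bond order in the IAO basis, by charge the IAO charge, at B3LYP-D3(BJ)/def2-SVP on the data set's geometries. The calculation gives C7-O9 with a bond order of 0.36 at the transition state and C7-N2 with a bond order of 0.36. On how far each has come: C7-O9 has made 38% of its change in bond order, and C7-N2 has made 63% of its change in bond order. For the pair, the two forming and breaking bonds have made 51% of their change in bond order on average. The calculation also puts a charge of 0.31 e on C7.

How high is this saddle point? A convention comes before any energy: energies are given in electronic energy at B3LYP-D3/TZVP in the gas phase, unless something else is named, and a barrier is counted from the reactant as the data set optimised it on its own. The energies are the RGD1 data set's own, at B3LYP-D3/TZVP; the set assigned the saddle point to this reaction with a trained classifier and reports no path followed from it at a DFT level; bond orders and charges are ours, at B3LYP-D3(BJ)/def2-SVP on the data set's geometries. The calculation gives a barrier in electronic energy at B3LYP-D3/TZVP in the gas phase (above the reactant as the data set optimised it on its own) that comes to 90.0 kcal/mol. Between the two sides it gives a reaction energy of 18.5 kcal/mol in electronic energy at B3LYP-D3/TZVP in the gas phase (between the molecules of the two sides, each as the data set optimised it on its own). For the way back it gives a reverse barrier in electronic energy at B3LYP-D3/TZVP in the gas phase (above the product as the data set optimised it on its own) that comes to 71.5 kcal/mol.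

Now the verdicts, item by item. On the forming bond: the blind forecast of 1.92 Å for C7-O9 at the transition state was 0.12 Å too short, which counts as a hit. On the breaking bond: the forecast of 1.98 Å for C7-N2 was 0.14 Å too short, which counts as a hit. On the position of the saddle point: the blind forecast that the transition state would be central holds: the transition state is central. On the barrier: the blind forecast of 46.0 kcal/mol for the barrier in electronic energy at B3LYP-D3/TZVP in the gas phase (above the reactant as the data set optimised it on its own) was 44.0 kcal/mol too low.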